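In `CC(C)C[C:7]1=[C:2](Cl)[CH2:8][S:9](=O)(=O)[CH2:5]1>>CC(C)C[C:7]([C:2](Cl)=[CH2:8])=[CH2:5].O=[S:9]=O`, a chlorine atom on C2 and an isobutyl group on C7 sit next to the two methylene carbons, C8 and C5, that carry the sulfonyl sulfur S9. As drawn, from left to right, this step is a cheletropic loss of sulfur dioxide from a 3-sulfolene to a diene.

The left side holds one molecule, `CC(C)C[C:7]1=[C:2](Cl)[CH2:8][S:9](=O)(=O)[CH2:5]1`: a five-membered ring of four carbons and one sulfur, a cyclic sulfone with a double bond between C2 and C7 and two oxygens on S9. The right side holds two molecules. One is `CC(C)C[C:7]([C:2](Cl)=[CH2:8])=[CH2:5]`, an open-chain diene in which C8, C2, C7 and C5 form an unbranched run of four carbons, with C8 and C5 as its methylene ends. The other is `O=[S:9]=O`, sulfur dioxide, which consists of S9 and its two oxygens. Two bonds break, C8-S9 and C5-S9, and the ring opens with the loss of both. C8-C2 rises to a double bond, C7-C5 rises to a double bond, and C2-C7 drops to a single bond. The two breaking bonds differ as drawn: C8-S9 lies on the chlorine side of the ring, and C5-S9 lies on the isobutyl side.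

Throughout this class one molecule becomes two; both reaction energies are differences between the separate, relaxed molecules of the two sides, product side less reactant side; everything here is at B3LYP-D3(BJ)/def2-SVP in the gas phase, the geometries and harmonic frequencies too; each species counts as an ideal gas at 1 atm, 298.15 K. The correction of this step is -17.2 kcal/mol: its reaction energy is 10.8 kcal/mol in electronic energy and -6.4 kcal/mol in free energy. By itself the entropy term is -14.5 kcal/mol: each of the two products has translation and rotation of its own, where the one reactant had a single share; the rest of the correction, -2.7 kcal/mol, is zero-point energy and thermal enthalpy. Leaving the class aside and counting all 8,144 computed steps in which one molecule becomes two, none larger than 24 non-hydrogen atoms, the corrections have their median at -15.1 kcal/mol; -17.1 kcal/mol to -13.3 kcal/mol holds four in five; without a class to go by, the estimate is the electronic reaction energy less 15.1 kcal/mol, give or take 2.0 kcal/mol. That margin comes from the steps counted, most of which lose a small molecule, and does not hold for every class: many steps that split a molecule take off about 18 kcal/mol. In this class by itself 493 steps are counted: a median correction of -16.5 kcal/mol, with four in five from -17.4 kcal/mol to -15.9 kcal/mol; this step lies inside that range. To estimate the reaction energy in free energy of a further step of this class, take 16.5 kcal/mol off its electronic reaction energy and allow 0.9 kcal/mol, as far as that range reaches from the median; the margins told here describe the correction's spread, not the reaction energy's accuracy. Worked on this step, the rule by the count of molecules gives -4.3 kcal/mol; computed: -6.4 kcal/mol; 2.1 kcal/mol apart, outside the count's margin of 2.0 kcal/mol. With the class's median instead, 10.8 kcal/mol less 16.5 kcal/mol makes -5.7 kcal/mol, 0.7 kcal/mol away from the computed -6.4 kcal/mol, inside the class's margin of 0.9 kcal/mol; on this step the class's rule is the closer of the two. B3LYP-D3(BJ)/def2-SVP puts this step's electronic reaction energy too low: on the same geometries ωB97M-V/def2-TZVP gives +19.0 kcal/mol.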